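Start with what sits on and next to the reacting atoms in `C/[N:6]=[CH:1]/[CH:8]=[CH:5]\[O:2][C:9](=O)c1ccco1>>C[N:6](/[CH:1]=[CH:8]\[CH:5]=[O:2])[C:9](=O)c1ccco1`. On the left, N6 carries a methyl group and is double-bonded to C1: an imine nitrogen. C1 bears one hydrogen and is joined to C8. C8 and C5 each bear one hydrogen, and a double bond joins them. C5 holds O2, and O2 holds C9, so the reactant is an imine at one end of the chain and an enol ester at the other. C9 is the carbonyl carbon of that ester. It bears its own carbonyl oxygen, which has no label, and a furan ring, joined through the ring carbon next to the ring oxygen. Read along the chain, the atoms N6, C1, C8, C5 and O2 link the imine nitrogen to the oxygen that holds the acyl group. On the right, N6 bears three carbons: the methyl group, C1 and C9. It is now the nitrogen of a tertiary amide, with the furan ring still on the carbonyl carbon. O2 has become the oxygen of an aldehyde at C5.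

The step drawn here, read from left to right, is a 1,5-shift of an acyl group from oxygen to nitrogen.

At C9, one bond forms and one breaks. N6-C9 is the new bond. O2-C9 breaks. The carbonyl oxygen stays on C9, and the furan ring stays there too, so the whole acyl group moves from O2 to N6 as one unit. The aldehyde oxygen of the product is O2 and not the oxygen of that carbonyl group. The chain between the two ends rewrites its double bonds in the same step. N6-C1 drops to a single bond. C1-C8 rises to a double bond. C8-C5 drops to a single bond. C5-O2 rises to a double bond. The methyl group stays on N6, and each of C1, C8 and C5 keeps its one hydrogen from end to end. In the product, C1 bears the amide nitrogen and C8 bears the aldehyde carbon, with a double bond between C1 and C8. No atom is gained or lost, so reactant and product are isomers.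

A bond's progress is the share made of its change in Wiberg bond order from end to end of the path; the energies, electronic, in the gas phase, at B3LYP-D3(BJ)/def2-SVP, count from the minimum at the reactant end of the path. 7.9 kcal/mol up to the saddle point, -7.8 kcal/mol from end to end of the path. At the saddle point N6-C9 measures 1.85 Å (bond order 0.45) and O2-C9 measures 1.53 Å (bond order 0.71). On the mean the two forming and breaking bonds have come 35% of their way at the saddle point; the 35 steps of its class computed alike show a median of 37%, eight of ten between 31% and 41%: this step lies inside that span. Halved at the median of their reaction energies, -6.4 kcal/mol, these steps show a median of 35% at the saddle points of the more downhill half and of 37% in the other half: in this class the bonds have come less far at the saddle points of the more downhill steps; this step is of the more downhill half. Three classes computed alike, in the order of their median reaction energies, each with that median and with the median of how far the bonds have come at its saddle points: a transfer of two hydrogens from a dihydroarene to an alkene, drawn as one step, 33 steps: -39.0 kcal/mol, 40%; a 1,3-dipolar cycloaddition of a nitrone to a nitrile, 68 steps: -16.6 kcal/mol, 40%; this step's class, 35 steps: -6.4 kcal/mol, 37%. Eight of ten or more of the steps of this step's class keep within 6 points of its median; allow for as much on a next step of the class; less far the more downhill that next step is.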